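In `C1CC1[N+:7](=[CH2:8])[O-:2].C[C:3]1=[CH:1]C1>>C[C@@:3]12C[C@@H:1]1[O:2][N:7](C1CC1)[CH2:8]2`, a cyclopropyl group is bonded to the nitrogen N7 of one molecule, while a methyl group is bonded to the alkene carbon C3 of the other, and the neighbouring alkene carbon C1 carries one hydrogen.

As drawn, from left to right, this step is a 1,3-dipolar cycloaddition of a nitrone to an alkene.

The ring that holds the reacting double bond sits under the dipole's middle atom, and the group on that ring's reacting carbon points away from that atom.

The nitrone `[CH2:8]=[N+:7]([O-:2])C1CC1` has a methylene end, C8, doubly bonded to N7; N7 bears a positive formal charge, and O2, singly bonded to N7, bears a negative one. The alkene `C[C:3]1=[CH:1]C1` is a methylcyclopropene: its three-membered ring consists of C3, C1 and one methylene carbon, with the double bond between C3 and C1. Two bonds form: C8-C3 joins the methylene end of the nitrone to the methyl-bearing carbon, and O2-C1 joins the oxygen to the carbon that carries the hydrogen. C8-N7 drops to a single bond. C3-C1 drops to a single bond. The product `C[C@@:3]12C[C@@H:1]1[O:2][N:7](C1CC1)[CH2:8]2` is bicyclic, with the ring through N7 and O2 fused to the three-membered ring at C3 and C1, and it carries no formal charge.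

A barrier is counted from the separated molecules; the geometries are those optimised in the gas phase, and a solvent model enters by single-point energies on them; the level is B3LYP-D3(BJ)/def2-SVP throughout, and the kind of energy is electronic.

This step's barrier stands at 4.4 kcal/mol in the gas phase and at 5.6 kcal/mol in a conductor-like polarizable continuum model of toluene; the shift with the change of medium is +1.2 kcal/mol.

Taking the 489 counted steps of the class together, a median shift of +1.6 kcal/mol is found, and a span of +0.9 kcal/mol to +2.4 kcal/mol for eight of ten; this step is not one of the counted; it lies within that span.

Should a further step of the class come up, add 1.6 kcal/mol to the value in the gas phase, and the result estimates that step's barrier in the conductor-like model of toluene, the margin being 0.8 kcal/mol (so far does the span reach from its median); such a margin leaves the continuum model's own error aside.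

Worked through for this step, 4.4 kcal/mol plus 1.6 kcal/mol equals 6.0 kcal/mol; in the conductor-like model of toluene the calculation finds 5.6 kcal/mol; the two lie 0.4 kcal/mol apart, inside the margin; with nothing added the gap would be 1.2 kcal/mol.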